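`O=c1o[cH:6][cH:2][cH:8][cH:1]1.FC(F)(F)c1ccc([C:4]#[CH:9])cc1`

I start with what is drawn. C6 sits next to the ring oxygen. C1 sits next to the carbonyl carbon. C2 and C8 lie between them, and with the oxygen and the carbonyl carbon they make a ring of six atoms. On the other partner C4 carries the aryl ring with its trifluoromethyl group. C9 is the terminal carbon of the triple bond and carries only hydrogen. I write the step out: `O=c1o[cH:6][cH:2][cH:8][cH:1]1.FC(F)(F)c1ccc([C:4]#[CH:9])cc1>>O=C1O[C@H:6]2[CH:2]=[CH:8][C@@H:1]1[C:4](c1ccc(C(F)(F)F)cc1)=[CH:9]2`. The step drawn here, read from left to right, is a Diels-Alder reaction of a 2-pyrone with an alkyne.

Now I commit to the bonds. C1-C4 forms. C6-C9 forms. C8-C2 rises to a double bond. C1-C8 and C2-C6 drop to single bonds. C4-C9 is triple on the left and double on the right. The carbonyl carbon and the ring oxygen stay linked, and they bridge C1 and C6 in the drawn product.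

What would one expect from this? The forecaster reasoned, mistakenly, that the ring oxygen would make C6 the more nucleophilic terminus; in this pyrone that terminus is C1, and C6 is the electrophilic one. It reasoned that the lactone carbonyl would withdraw from C1. The forecaster expected the aryl group to make the terminal C9 the more electrophilic end of the triple bond. On the forecaster's reasoning C6 should reach C9 first, and C1-C4 should lag behind. Both bonds should still form in one concerted passage with no intermediate, so the path should have a single stage. The forecaster argued that an alkyne would be a poorer partner than an alkene. It reasoned that the pyrone would have to give up its delocalization, and that the barrier would carry both costs. The transition state should be central, neither like the reactants nor like the product.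

Now I walk the path. Barriers are counted from the complex of the two partners; unless something else is named they are given in electronic energy, in the gas phase, at B3LYP-D3(BJ)/def2-SVP. By bond order is meant the Wiberg bond order in the IAO basis. I take C1-C4 and C6-C9 on the way up. At 26% of the stretch of the path in which the bonds change the electronic energy at B3LYP-D3(BJ)/def2-SVP in the gas phase is 23.2 kcal/mol above the complex of the two partners, with C1-C4 at 2.61 Å (bond order 0.14), C6-C9 at 2.12 Å (0.31).

Where does the transition state lie? The transition state lies at 34% of the stretch of the path in which the bonds change. The blind forecast that the transition state would be central does not hold: judged by how far the bond changes have come at the transition state, 34% on average (under 40% early, over 60% late), the transition state is early; the per cent of the stretch says where it lies on the way, which is another measure.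

How high is the top? The calculation gives a barrier of 28.2 kcal/mol in electronic energy above the complex of the two partners at ωB97M-V/def2-TZVP//B3LYP-D3(BJ)/def2-SVP in the gas phase. Beside it stands a barrier of 24.6 kcal/mol in electronic energy above the complex of the two partners at B3LYP-D3(BJ)/def2-SVP in the gas phase. The blind forecast of 27.0 kcal/mol for the barrier in electronic energy above the complex of the two partners at B3LYP-D3(BJ)/def2-SVP in the gas phase was 2.4 kcal/mol too high.

Do C1-C4 and C6-C9 change together or one after the other? The blind forecast that C6-C9 would change before C1-C4 along the path holds: along the path C1-C4 lags behind C6-C9. Next I take the two bonds by name. C6-C9 is half changed at 36% of the stretch of the path in which the bonds change. C1-C4 is half changed at 61% of that stretch.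

And the shape of the path? The blind forecast that the path would run in one stage holds: along the path the bonds change in one stage.

Then I go back to C1-C4 and C6-C9. At 97% of the stretch of the path in which the bonds change the electronic energy at B3LYP-D3(BJ)/def2-SVP in the gas phase is 15.5 kcal/mol below the complex of the two partners, with C1-C4 at 1.68 Å (bond order 0.87), C6-C9 at 1.54 Å (0.97). The point at 97% of that stretch is not the path's end: its energy stands 13.8 kcal/mol above the minimum at the product end of the path. The step has a reaction energy in electronic energy between the minima at the two ends of the path at B3LYP-D3(BJ)/def2-SVP in the gas phase that comes to -29.3 kcal/mol.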